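Reading the drawing for my notes: in `C1CC1[N+:3](=[CH2:6])[O-:2].N#C/[CH:7]=[CH:4]/C#N>>N#C[C@@H:7]1[CH2:6][N:3](C2CC2)[O:2][C@H:4]1C#N`, a cyclopropyl group sits on N3, right next to the reacting ends O2 and C6, and one cyano group sits on each of C4 and C7. As drawn, from left to right, this step is a 1,3-dipolar cycloaddition of a nitrone to an alkene. Two molecules on the reactant side. `[CH2:6]=[N+:3]([O-:2])C1CC1` is the nitrone: C6 is a methylene carbon doubly bonded to N3, N3 carries a formal positive charge and O2 a formal negative charge. `N#C/[CH:7]=[CH:4]/C#N` is the alkene, with a double bond between C4 and C7 and its two cyano groups drawn trans across it. The alkene is symmetric as drawn: the labels C4 and C7 only mark which carbon meets which end of the nitrone. One molecule on the product side, `N#C[C@@H:7]1[CH2:6][N:3](C2CC2)[O:2][C@H:4]1C#N`, a ring of five atoms: one oxygen, one nitrogen and three carbons, with no formal charges. Two bonds are new. C6-C7 forms between the methylene end of the nitrone and one alkene carbon, and O2-C4 forms between the oxygen and the other alkene carbon. C6-N3 drops to a single bond, and C7-C4 drops to a single bond. No pair of bonded atoms comes apart. C4 and C7 are drawn as stereocentres on the product side. Each reaction energy is the difference between the separate, relaxed molecules of the two sides: what the product side has, less what the reactant side has; throughout this class two molecules become one; the geometries, the harmonic frequencies and the energies all come from one level, B3LYP-D3(BJ)/def2-SVP in the gas phase. For this step the calculation gives a reaction energy of -25.5 kcal/mol in electronic energy and of -21.6 kcal/mol with zero-point energy: its correction is +3.9 kcal/mol. The correction is a change in zero-point energy, the energy that every vibration keeps even at absolute zero: one molecule made from two has more vibrations than the two had together. Taking every class together, over 22,029 computed steps in which two molecules become one, none larger than 28 non-hydrogen atoms, the corrections centre on a median of +4.5 kcal/mol, with four in five between +3.4 kcal/mol and +5.6 kcal/mol; where no class is known, add 4.5 kcal/mol to the electronic reaction energy and keep a margin of 1.1 kcal/mol. That margin comes from the classes counted, most of them cycloadditions, and holds less often outside them. Among 494 counted steps of this class the median correction is +4.2 kcal/mol; +3.6 kcal/mol to +4.7 kcal/mol holds four in five; this step's own correction lies inside that range. With the class known, add 4.2 kcal/mol to a further step's electronic reaction energy to get the one with zero-point energy, with a margin of 0.6 kcal/mol, as far as that range reaches from the median; both margins are on the correction between the two kinds of energy, neither on the level's own error. For this step the coarser estimate is -21.0 kcal/mol, the computed value -21.6 kcal/mol: 0.6 kcal/mol away, inside the coarser rule's margin of 1.1 kcal/mol. The class's rule yields -25.5 kcal/mol plus 4.2 kcal/mol, that is -21.3 kcal/mol, and leaves 0.3 kcal/mol to the computed -21.6 kcal/mol: inside the class's margin of 0.6 kcal/mol; on this step the class's rule is the closer of the two.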